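`COc1ccc([S@@:1](=[O:6])[C@@H:7](C)[CH3:2])cc1`

A: Sulfur S1 carries the oxygen O6, a para-methoxy aryl ring and the carbon C7. C7 bears a methyl group and C2, and H2 sits on C2, itself a methyl carbon.

B: Show me the step as drawn.

A: Here it is: `COc1ccc([S@@:1](=[O:6])[C@@H:7](C)[CH3:2])cc1>>COc1ccc([S:1][OH:6])cc1.C[CH:7]=[CH2:2]`. As drawn, from left to right, this step is a sulfoxide syn elimination. H2-O6 forms, H2-C2 breaks, C7-S1 breaks, and C2-C7 rises to a double bond.

B: What would one expect from the structures alone?

A: The forecaster reasoned that the polarized sulfur-oxygen bond made O6 a reasonably strong internal base. It thought the secondary carbon C7 would weaken the breaking C7-S1 bond somewhat. The forecaster expected the methoxy group to lower the barrier slightly.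

B: And the products?

A: The forecaster judged the alkene to be modestly stabilized by its methyl group. It reasoned that a strong sulfur-oxygen double bond and a carbon-hydrogen bond were traded for a carbon-carbon pi bond, an oxygen-hydrogen bond and a sulfur-oxygen single bond. It concluded that the products would lie above the reactant.

B: Then to the calculation. How high is the saddle point?

A: What follows is electronic energy at ωB97M-V/def2-TZVP on geometries from B3LYP-D3(BJ)/def2-SVP in the gas phase wherever nothing else is named, with each barrier counted from the reactant at its lowest located minimum. The calculation gives a barrier in electronic energy above the reactant at its lowest located minimum at ωB97M-V/def2-TZVP//B3LYP-D3(BJ)/def2-SVP in the gas phase that comes to 35.3 kcal/mol. On the height of the saddle point, the blind forecast of 29.0 kcal/mol for the barrier in electronic energy above the reactant at its lowest located minimum at ωB97M-V/def2-TZVP//B3LYP-D3(BJ)/def2-SVP in the gas phase lies 6.3 kcal/mol under the calculated value.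

B: What happens when vibrations enter?

A: Zero-point energy is the vibrational energy that a molecule keeps even in its lowest vibrational state. With that term included, the saddle point stands at a barrier in electronic energy with zero-point energy above the reactant at its lowest located minimum at ωB97M-V/def2-TZVP//B3LYP-D3(BJ)/def2-SVP in the gas phase that comes to 31.4 kcal/mol.

B: Enthalpy?

A: That step brings a barrier in enthalpy above the reactant at its lowest located minimum at ωB97M-V/def2-TZVP//B3LYP-D3(BJ)/def2-SVP in the gas phase that comes to 31.3 kcal/mol.

B: And free energy?

A: The harmonic treatment has a barrier in free energy (harmonic, 1 atm) above the reactant at its lowest located minimum at ωB97M-V/def2-TZVP//B3LYP-D3(BJ)/def2-SVP in the gas phase that comes to 31.2 kcal/mol. A change of standard state brings a barrier in free energy (harmonic, 1 M) above the reactant at its lowest located minimum at ωB97M-V/def2-TZVP//B3LYP-D3(BJ)/def2-SVP in the gas phase that comes to 31.2 kcal/mol. Treating the low modes separately yields a barrier in free energy (low modes after Grimme, 1 atm) above the reactant at its lowest located minimum at ωB97M-V/def2-TZVP//B3LYP-D3(BJ)/def2-SVP in the gas phase that comes to 31.4 kcal/mol. Both changes at once yield a barrier in free energy (low modes after Grimme, 1 M) above the reactant at its lowest located minimum at ωB97M-V/def2-TZVP//B3LYP-D3(BJ)/def2-SVP in the gas phase that comes to 31.4 kcal/mol.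

B: What do other levels make of the same structures?

A: Keeping the structures of the saddle point and of the minima on both sides as B3LYP-D3(BJ)/def2-SVP gave them, the barrier in electronic energy above the reactant at its lowest located minimum in the gas phase is 22.9 kcal/mol at B3LYP-D3(BJ)/def2-SVP, 29.7 kcal/mol at M06-2X/6-311+G(d,p), 33.8 kcal/mol at M06-2X/def2-TZVP, 25.1 kcal/mol at PBE0-D3(BJ)/def2-SVP and 35.3 kcal/mol at ωB97M-V/def2-TZVP.

B: Shift by shift?

A: First, set against B3LYP-D3(BJ)/def2-SVP, PBE0-D3(BJ)/def2-SVP//B3LYP-D3(BJ)/def2-SVP raises the barrier, counted from the reactant at its lowest located minimum, by 2.2 kcal/mol, both in electronic energy in the gas phase. Next, set against B3LYP-D3(BJ)/def2-SVP, M06-2X/6-311+G(d,p)//B3LYP-D3(BJ)/def2-SVP raises the barrier, counted from the reactant at its lowest located minimum, by 6.8 kcal/mol, both in electronic energy in the gas phase. Then, set against B3LYP-D3(BJ)/def2-SVP, M06-2X/def2-TZVP//B3LYP-D3(BJ)/def2-SVP raises the barrier, counted from the reactant at its lowest located minimum, by 10.9 kcal/mol, both in electronic energy in the gas phase.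

B: Where does the step lead?

A: The path ends at a reaction energy of 14.3 kcal/mol in electronic energy between the minima at the two ends of the path at ωB97M-V/def2-TZVP//B3LYP-D3(BJ)/def2-SVP in the gas phase. The geometry's own level has a reaction energy of 5.5 kcal/mol in electronic energy between the minima at the two ends of the path at B3LYP-D3(BJ)/def2-SVP in the gas phase. Full separation gives a reaction energy of 21.1 kcal/mol in electronic energy between the separate, relaxed molecules of the two sides at ωB97M-V/def2-TZVP//B3LYP-D3(BJ)/def2-SVP in the gas phase. The blind forecast of 10.0 kcal/mol for the reaction energy in electronic energy between the separate, relaxed molecules of the two sides at ωB97M-V/def2-TZVP//B3LYP-D3(BJ)/def2-SVP in the gas phase lies 11.1 kcal/mol under the calculated value.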